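What sits at the reacting atoms of this step, and which bonds are new on the product side?

The groups at the reacting atoms can be read straight off the drawing: `C1CC1[N+:3](=[CH2:1])[O-:4].FC(F)(F)[C:9]#[C:8]C(F)(F)F>>FC(F)(F)[C:9]1=[C:8](C(F)(F)F)[O:4][N:3](C2CC2)[CH2:1]1`.

As drawn, from left to right, this step is a 1,3-dipolar cycloaddition of a nitrone to an alkyne.

On the left stand two separate molecules. The nitrone `[CH2:1]=[N+:3]([O-:4])C1CC1` reacts through the row of atoms C1, N3 and O4. C1 is a methylene end with two hydrogens, double-bonded to N3. N3 carries the formal positive charge and a cyclopropyl group, a three-membered carbon ring attached through one of its carbons. O4 is bonded to N3 alone and carries the formal negative charge. The alkyne `FC(F)(F)[C:9]#[C:8]C(F)(F)F` has its triple bond between C8 and C9, and each of these two carbons bears one trifluoromethyl group.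

On the right stands one molecule, `FC(F)(F)[C:9]1=[C:8](C(F)(F)F)[O:4][N:3](C2CC2)[CH2:1]1`, with a five-membered ring that runs O4, N3, C1, C9, C8 and back to O4. Two bonds are new. C1-C9 forms between the methylene carbon and one alkyne carbon, and O4-C8 forms between the oxygen and the other alkyne carbon. No two atoms bonded on the left are parted on the right. C1-N3 drops to a single bond. C9-C8, triple on the left, is the double bond of the ring on the right. The product is drawn with no formal charges, and N3 has three single bonds, to O4, to C1 and to the cyclopropyl group.

One set of geometries, optimised at B3LYP-D3(BJ)/def2-SVP, serves both levels; each reaction energy is taken between the separate, relaxed molecules of the two sides; all energies are electronic energies in the gas phase.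

This step's reaction energy reads -58.3 kcal/mol at B3LYP-D3(BJ)/def2-SVP and -50.8 kcal/mol at B3LYP-D3(BJ)/def2-TZVP: the reaction energy shifts by +7.5 kcal/mol.

Among the 416 steps counted for this class, the median shift is +7.6 kcal/mol, with eight of ten between +6.4 kcal/mol and +8.9 kcal/mol; among those counted, this step lies inside that span.

For a further step of this class, its reaction energy at B3LYP-D3(BJ)/def2-SVP plus 7.6 kcal/mol stands for the one at B3LYP-D3(BJ)/def2-TZVP, usually to within 1.3 kcal/mol, that span's farthest reach from its median; the margin tells how well the one level can stand in for the other in this class, not how accurate either is.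

Worked on this step, -58.3 kcal/mol plus 7.6 kcal/mol makes -50.7 kcal/mol; the calculation at B3LYP-D3(BJ)/def2-TZVP has -50.8 kcal/mol; the two values lie 0.1 kcal/mol apart, inside the margin.

How often such an estimate holds was counted on some computed cases of the class; for further cases it may hold less often.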